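`C[C:3](=[CH2:6])[O:1][CH2:8][C:2]#[C:4]c1cccnc1`

Let us start with what the drawing gives us. The oxygen O1 has two neighbours. On one side sits C3, which carries a methyl group and a double bond to the terminal methylene C6. On the other side sits the methylene C8, attached to C2 of a carbon-carbon triple bond, and the other end of that triple bond, C4, carries a pyridine ring. We write the step on the board: `C[C:3](=[CH2:6])[O:1][CH2:8][C:2]#[C:4]c1cccnc1>>C[C:3]([CH2:6][C:4](c1cccnc1)=[C:2]=[CH2:8])=[O:1]`. As drawn, from left to right, this step is a propargyl Claisen-type [3,3]-sigmatropic rearrangement to an allene.

Reading across the arrow, C6-C4 forms and O1-C8 breaks. C3-O1 rises to a double bond, C6-C3 drops to a single bond, C8-C2 gains double-bond character, and C2-C4 drops to a double bond. At the saddle point the reacting atoms form a ring of six atoms. The saddle point and the minima on both sides are optimised at B3LYP-D3(BJ)/def2-SVP, and every other level on our board is a single point on those structures.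

So we have three open questions. How high is the barrier at the geometry's own level? What does each of the other levels give on these same structures? And how big is each shift?

Unless something else is named, an energy here is an electronic energy at B3LYP-D3(BJ)/def2-SVP in the gas phase and a barrier is counted from the reactant at its lowest located minimum. The calculation places this step at a barrier that comes to 28.1 kcal/mol in electronic energy above the reactant at its lowest located minimum at B3LYP-D3(BJ)/def2-SVP in the gas phase.

We take the levels one after another, beginning with a change of basis set alone, and the board now carries a barrier that comes to 27.4 kcal/mol in electronic energy above the reactant at its lowest located minimum at B3LYP-D3(BJ)/def2-TZVP//B3LYP-D3(BJ)/def2-SVP in the gas phase. A different functional on the original basis set gives a barrier that comes to 29.5 kcal/mol in electronic energy above the reactant at its lowest located minimum at PBE0-D3(BJ)/def2-SVP//B3LYP-D3(BJ)/def2-SVP in the gas phase. Two further functionals complete the row. The first of them brings a barrier that comes to 34.3 kcal/mol in electronic energy above the reactant at its lowest located minimum at M06-2X/def2-TZVP//B3LYP-D3(BJ)/def2-SVP in the gas phase. The second brings a barrier that comes to 32.7 kcal/mol in electronic energy above the reactant at its lowest located minimum at ωB97M-V/def2-TZVP//B3LYP-D3(BJ)/def2-SVP in the gas phase.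

Now we turn to the product side, in the same order of levels. The column opens with a reaction energy of -24.5 kcal/mol in electronic energy between the reactant and the product, each at its lowest located minimum at B3LYP-D3(BJ)/def2-SVP in the gas phase. Beside it we write a reaction energy of -23.5 kcal/mol in electronic energy between the reactant and the product, each at its lowest located minimum at B3LYP-D3(BJ)/def2-TZVP//B3LYP-D3(BJ)/def2-SVP in the gas phase. Next comes a reaction energy of -25.4 kcal/mol in electronic energy between the reactant and the product, each at its lowest located minimum at PBE0-D3(BJ)/def2-SVP//B3LYP-D3(BJ)/def2-SVP in the gas phase. The entry after that is a reaction energy of -20.0 kcal/mol in electronic energy between the reactant and the product, each at its lowest located minimum at M06-2X/def2-TZVP//B3LYP-D3(BJ)/def2-SVP in the gas phase. The column closes with a reaction energy of -23.3 kcal/mol in electronic energy between the reactant and the product, each at its lowest located minimum at ωB97M-V/def2-TZVP//B3LYP-D3(BJ)/def2-SVP in the gas phase.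

Back to the barriers on those geometries, again in the same order of levels. In electronic energy in the gas phase, the change from B3LYP-D3(BJ)/def2-SVP to B3LYP-D3(BJ)/def2-TZVP//B3LYP-D3(BJ)/def2-SVP moves the barrier, counted from the reactant at its lowest located minimum, by 0.7 kcal/mol: the two values count as about the same. For the next entry, in electronic energy in the gas phase, the change from B3LYP-D3(BJ)/def2-SVP to PBE0-D3(BJ)/def2-SVP//B3LYP-D3(BJ)/def2-SVP raises the barrier, counted from the reactant at its lowest located minimum, by 1.4 kcal/mol. Then, in electronic energy in the gas phase, the change from B3LYP-D3(BJ)/def2-SVP to M06-2X/def2-TZVP//B3LYP-D3(BJ)/def2-SVP raises the barrier, counted from the reactant at its lowest located minimum, by 6.2 kcal/mol. And for the final entry on the board, in electronic energy in the gas phase, the change from B3LYP-D3(BJ)/def2-SVP to ωB97M-V/def2-TZVP//B3LYP-D3(BJ)/def2-SVP raises the barrier, counted from the reactant at its lowest located minimum, by 4.6 kcal/mol.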